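`c1cncc([C:1]2=[CH:4][C:9](=[O:7])[C:3](=[O:10])[O:5]2)c1`

Take the groups as drawn and you find a pyridine ring on C1, with two neighbouring carbonyl groups at C9 and C3: `c1cncc([C:1]2=[CH:4][C:9](=[O:7])[C:3](=[O:10])[O:5]2)c1>>c1cncc([C:1]([CH:4]=[C:9]=[O:7])=[O:5])c1.[C-:3]#[O+:10]`. The step drawn here, read from left to right, is a loss of carbon monoxide from a furan-2,3-dione to an alpha-oxoketene.

What are you looking at on the left? The reactant has a five-membered ring of C1, C4, C9, C3 and O5. Walk round it with me. C1 carries the pyridine ring, attached through the carbon next but one to the ring nitrogen, and C1 is double-bonded to C4. C4 bears one hydrogen. C9 is a ketone carbon holding O7. C3 holds O10 and is joined to the ring oxygen O5, and these atoms form an ester group inside the ring. O5 links back to C1 and closes the ring.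

Which bonds must go? Two bonds break, O5-C3 and C3-C9. These are the two ring bonds at C3, and O10 is the one partner left to it. What does C3 become? It leaves the ring as the carbon of carbon monoxide, and C3-O10 goes from the double bond of a carbonyl group to the triple bond of that small molecule.

And what is new in the open chain? O5-C1 rises to a double bond, and O5 is now a ketone oxygen on C1, which keeps its pyridine ring. C4-C1 drops to a single bond. C9-C4 rises to a double bond, and C9 now bears two double bonds, one to C4 and one to O7.

Counted from the reactant at its lowest located minimum: electronic energies, gas phase, geometries from B3LYP-D3(BJ)/def2-SVP throughout. At M06-2X/def2-TZVP this step's barrier is 28.7 kcal/mol, at ωB97M-V/def2-TZVP 27.5 kcal/mol: a move by -1.2 kcal/mol. Its class, 219 steps computed alike, has a median of -1.0 kcal/mol for that change, with eight of ten from -1.5 kcal/mol to -0.4 kcal/mol: this step lies inside that span. The barrier at M06-2X/def2-TZVP with the class's median added came within 0.6 kcal/mol of the barrier at ωB97M-V/def2-TZVP in eight of ten or more of these steps: allow for as much on a next step of the class. For this step too the sum came within the allowance: 27.7 kcal/mol, 0.2 kcal/mol from its barrier at ωB97M-V/def2-TZVP.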